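`n1cn[cH:7][c:4](-[c:5]2[cH:12]cnc3[c:3]2[cH:8]nn3-c2ccc(F)cc2)[c:1]1[C:6](F)([F:10])[F:2]`

This molecule is built from a five-membered ring fused to a six-membered ring that holds a nitrogen, a fluorophenyl ring sitting on a nitrogen of the five-membered ring, and a pyrimidine joined to the fused pair by the single bond C5-C4. You asked what it takes to carry the pyrimidine round that bond, and the drawing is the place to start: `n1cn[cH:7][c:4](-[c:5]2[cH:12]cnc3[c:3]2[cH:8]nn3-c2ccc(F)cc2)[c:1]1[C:6](F)([F:10])[F:2]`

The moving part is C5-C4, with the fused pair at one end and the pyrimidine at the other. What happens here is a biaryl-type turn through the plane. Of the four atoms beside the axis, C12 bears a hydrogen, C3 belongs to a fused ring, C7 bears a hydrogen and C1 bears a trifluoromethyl group. In the flat form C3 lines up with C7, and C12 with C1. Keep those flanks in mind for what comes next: a forecast made from the drawing alone, and after it the calculation. OrbMol v2 (a neural network potential) produced both geometries and energies.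

The forecaster, given the drawing and the motion and no number, began with the uneven crowding around the bond: the trifluoromethyl group on one side of the pyrimidine and only a small hydrogen on the other, while the fused side offered H12 on one flank and, on the other, H8 of the five-membered ring, which splays outward and intrudes less than a hydrogen on a six-membered ring would. From that the forecaster judged the start strongly twisted, with conjugation between the rings too weak a pull to compete with the trifluoromethyl group pressing on both flanks. The twist was placed short of fully perpendicular, on the thought that the rings could lean a little and the fluorines settle to one side. The flat form asked about was taken as the easier of the planar arrangements, with the trifluoromethyl group meeting only H12 and with H7 meeting the H8 region. It still carried simultaneous contacts, fluorine against H12 and H7 against the fused side. The forecaster reasoned that splayed exocyclic angles, bent rings and a trifluoromethyl group rotated to straddle H12 would relieve them, and that regained conjugation and a tolerable contact between fluorine and a polarised ring hydrogen would help further. These allowances softened the cost, yet the forecaster still placed the barrier well above that of a singly substituted biaryl before committing to a figure.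

Now the calculation, beginning with the geometry. At the transition state the twist about C5-C4 comes to 1°; it is about 60° in the first minimum and about 65° in the second minimum. For the twist at the start the guess was 72°, about 12° too wide. The potential stands in for ωB97M-V in def2-TZVPD. The torsion angle C3-C5-C4-C1 measures 180° in the transition structure. Next, look at each flank in turn. At the saddle point, where C3 meets C7, H8···H7 is down to 1.75 Å. Where C12 passes C1, the nearest approach is H12···F10 at 2.11 Å. In the first minimum the angle C5-C4-C1 is 126°, at the transition state 130°, in the second minimum 126°. At the saddle point the torsion C4-C1-C6-F2 comes to 173°. A turn about C1-C6 comes with the motion. Last come the energies. Barriers count from the starting minimum, as gas-phase electronic energy. The path round the bond passes through a saddle point 11.4 kcal/mol above the start. The barrier is that of one initial conformer. The guess for the barrier, 14.0 kcal/mol, ended up 2.6 kcal/mol too high. End minus start is 0.0 kcal/mol, too little to call one the lower. The passage with C3 facing C1 was not computed.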